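One step to work through: `O=[C:4]=[CH2:6].COC[C:8]#[CH:1]>>COC[C:8]1=[CH:1][CH2:6][C:4]1=O`. The forecaster reasoned that C4 would be the electrophilic site because the cumulated carbonyl would pull electron density away from it. It reasoned that the methylene carbon C6 would be the nucleophilic end.

The step drawn here, read from left to right, is a [2+2] cycloaddition of a ketene with an alkyne to a cyclobutenone. Partner A is `[CH2:6]=[C:4]=O`, which bears C4 and C6, and partner B is `[CH:1]#[C:8]COC`, which bears C1 and C8.

I read the drawing before anything else. C8 carries the methoxymethyl group. C1 is the terminal alkyne carbon and bears a hydrogen. Two bonds must form: C4-C8 and C6-C1. C6-C4 drops to a single bond. The triple bond C8-C1 ends as a double bond in the ring. The drawn product has a ring of four atoms: C4, C6, C1 and C8. The oxygen on C4 stays as a carbonyl oxygen. That is all the drawing gives me.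

Back to the forecaster. It pictured the bond from C4 forming ahead of the bond from C6. It reasoned that positive charge would build on the terminal carbon C1. It judged that C1 would have no substituent to stabilise that charge. It thought that the methoxymethyl group on C8 would give little electronic help. The forecaster concluded that this orientation would push the barrier up. It argued that an alkyne would react less readily than an alkene. The forecaster guessed a figure for the barrier above the complex. It guessed a figure for each forming bond at the transition state. It pictured C4-C8 as well developed with C6-C1 still long. It concluded that the transition state would be central with one bond largely made and the other far from made.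

Now the calculation, one item at a time. I start at the saddle point. It carries a single imaginary frequency of 367i cm-1.

I commit to C4-C8 now. The optimised structure has a C4-C8 distance of 1.70 Å at the transition state. The forecast of 1.85 Å for C4-C8 was 0.15 Å too long, which counts as a hit.

The next bond is C6-C1. The same structure has a C6-C1 distance of 2.50 Å. The forecast of 2.35 Å for C6-C1 was 0.15 Å too short, which counts as a hit.

Where do these two bonds finish? The path gives a C4-C8 distance of 1.50 Å at the product end of the path and a C6-C1 distance of 1.53 Å.

Distances alone leave me short of a measure of progress. I need bond orders. The charges are IAO charges and the bond orders are of Wiberg's kind, in the IAO basis, at B3LYP-D3(BJ)/def2-SVP. For the forming bonds I read a bond order of 0.62 for C4-C8 at the transition state and a bond order of 0.30 for C6-C1. The two bonds of the starting molecules carry a bond order of 1.43 for C6-C4 and a bond order of 2.20 for C8-C1.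

How far has each new bond come? C4-C8 has made 61% of its change in bond order, and C6-C1 has made 29% of its change in bond order. The two forming bonds have made 45% of their change in bond order on average. The blind forecast that the transition state would be central holds: this is a central transition state.

I want the sequence next. At the transition state, C4-C8 is further along than C6-C1. The path has a single stage. The motion over the saddle point is my next check. Of the stretching of the two forming bonds in the imaginary mode, C4-C8 makes up 55%.

Now the frontier orbitals. Partner B has the HOMO of partner B at -7.4 eV at B3LYP-D3(BJ)/def2-SVP. Partner A has the LUMO of partner A at -1.1 eV at B3LYP-D3(BJ)/def2-SVP. The gap from the HOMO of partner B to the LUMO of partner A at B3LYP-D3(BJ)/def2-SVP, 6.2 eV, is smaller than the gap from the HOMO of partner A to the LUMO of partner B at B3LYP-D3(BJ)/def2-SVP, 7.3 eV.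

Then the charge on each partner. Partner B has given up 0.21 e of charge at the transition state, and partner A has taken up 0.21 e of charge at the transition state.

Energies remain, and I have kept them for the end. What follows is free energy (harmonic, 1 atm) at ωB97M-V/def2-TZVP on geometries from B3LYP-D3(BJ)/def2-SVP in the gas phase wherever nothing else is named, with each barrier counted from the complex of the two partners. The step as a whole comes with a reaction energy of -26.9 kcal/mol in free energy (harmonic, 1 atm) between the minima at the two ends of the path at ωB97M-V/def2-TZVP//B3LYP-D3(BJ)/def2-SVP in the gas phase. The climb to the saddle point comes out as a barrier of 37.8 kcal/mol in free energy (harmonic, 1 atm) above the complex of the two partners at ωB97M-V/def2-TZVP//B3LYP-D3(BJ)/def2-SVP in the gas phase. The blind forecast of 32.0 kcal/mol for the barrier in free energy (harmonic, 1 atm) above the complex of the two partners at ωB97M-V/def2-TZVP//B3LYP-D3(BJ)/def2-SVP in the gas phase was 5.8 kcal/mol too low.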